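`C[C:3]1=[C:6](c2ccc(F)cc2)[CH2:8][O:7][S@@:1](=O)[CH2:9]1>>C[C:3]([C:6](c1ccc(F)cc1)=[CH2:8])=[CH2:9].O=[S:1]=[O:7]`

`C[C:3]1=[C:6](c2c(F)c(F)c(F)c(F)c2F)[CH2:8][O:7][S@:1](=O)[CH2:9]1>>C[C:3]([C:6](c1c(F)c(F)c(F)c(F)c1F)=[CH2:8])=[CH2:9].O=[S:1]=[O:7]`

As drawn, from left to right, either reaction is a retro-hetero-Diels-Alder loss of sulfur dioxide from a sultine to a diene.

The group on C6 is the one thing that changes between the two sultines: the 4-fluorophenyl member carries a phenyl ring with a single fluorine opposite the point of attachment, and the pentafluorophenyl member carries a phenyl ring with fluorine on all five free positions. Each molecule is built on a six-membered ring of C3, C6, C8, O7, S1 and C9. C3 and C6 are joined by the ring's double bond, and C3 bears a methyl group. C8 and C9 are methylene carbons. S1 is bonded to O7 and C9 within the ring and bears one further oxygen outside it. In both reactions two bonds break, C9-S1 and C8-O7, and no bond forms between atoms that were apart. In the same step C3-C6 drops to a single bond, C6-C8 and C9-C3 each rise to a double bond, and O7-S1 rises to a double bond. The changed group is attached at C6, an atom that keeps its three neighbours, and C6 stands next to C8, an end of C8-O7. Each reaction gives two products: sulfur dioxide, made up of S1, O7 and the outer oxygen, and a diene with methylene ends C8 and C9, the methyl group on C3 and the changed group on C6.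

Each structure is optimised at B3LYP-D3(BJ)/def2-SVP, and the harmonic frequencies are computed on it at the same level; all barriers here come from one level, B3LYP-D3(BJ)/def2-SVP, in the gas phase; the zero of both barriers is the reactant at its lowest located minimum; at 1.0 kcal/mol or less a gap counts as too close to call; for the free energies every molecule counts as an ideal gas at 1 atm and 298.15 K. In electronic energy the barrier is 17.9 kcal/mol for the 4-fluorophenyl member and 20.5 kcal/mol for the pentafluorophenyl member; between the two lies a gap of 2.6 kcal/mol, the 4-fluorophenyl member being the lower. In free energy the calculation gives 16.8 kcal/mol for the 4-fluorophenyl member and 18.7 kcal/mol for the pentafluorophenyl member, a gap of 1.9 kcal/mol with the 4-fluorophenyl member as the lower. The barriers move by -1.1 kcal/mol for the 4-fluorophenyl member and by -1.8 kcal/mol for the pentafluorophenyl member between electronic energy and free energy; the gap, the pentafluorophenyl member's barrier less the 4-fluorophenyl member's, goes from +2.6 kcal/mol to +1.9 kcal/mol: a move of 0.7 kcal/mol. Over 240 counted pairs, made of 221 reactions of this class, the same change of the kind of energy moves a barrier by 2.0 kcal/mol in the median and a pair's gap by 0.3 kcal/mol, sizes without sign; eight of ten gaps move by 0.6 kcal/mol or less; where the gap is called in electronic energy, in 117 pairs, the order holds in free energy in 109, turns in none and is too close to call in 8; this pair is among those counted. When a further pair of the class is taken up, the gap in electronic energy stands for the gap in free energy, give or take 0.6 kcal/mol in eight cases of ten; a barrier by itself moves by 2.0 kcal/mol in the median, at least twice as far as a gap (0.3 kcal/mol); how true the harmonic treatment is lies outside these numbers. The gap of this pair moves by 0.7 kcal/mol, which lies beyond the 0.6 kcal/mol of eight in ten; the 4-fluorophenyl member has the lower barrier in electronic energy and in free energy alike: the order holds.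

How often such an estimate holds was counted on some computed cases of the class; for further cases it may hold less often.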